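`[CH:5]#[N+:6][O-:2].CO/[CH:9]=[CH:7]/[N+](=O)[O-]`

Bonds to make and break, by label: C5-C7 forms, O2-C9 forms, and nothing breaks outright, while in the same step C5-N6 goes from the triple bond drawn in the reactant to a double bond and C7-C9 drops to a single bond. One molecule is `[CH:5]#[N+:6][O-:2]`, a nitrile oxide with only a hydrogen on C5. C5 is bonded to N6, N6 carries the formal positive charge, and O2, bonded to N6, carries the formal negative charge. The other molecule is `CO/[CH:9]=[CH:7]/[N+](=O)[O-]`, a nitroalkene with its double bond between C9 and C7. C9 carries a methoxy group and a hydrogen, C7 carries a nitro group and a hydrogen, and the methoxy and nitro groups stand trans across the double bond as drawn. The end atoms of the nitrile oxide are C5 and O2: C5 goes to the nitro-bearing C7, and O2 goes to the methoxy-bearing C9. At the transition state the reacting atoms form a ring of five atoms.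

The product is `CO[C@H:9]1[O:2][N:6]=[CH:5][C@@H:7]1[N+](=O)[O-]`. Its ring has five members; going round it, they are C9, O2, N6, C5 and C7, and C7 closes back onto C9. That makes one oxygen, one nitrogen and three carbons. N6 and C5 share the ring's double bond, and O2 and N6 stay joined by the single bond drawn on both sides. C5 keeps its hydrogen and carries no other group. The nitro group ends up on C7, the ring carbon between C5 and C9, with C7's hydrogen beside it. The methoxy group ends up on C9, the ring carbon between O2 and C7, also with its hydrogen. The formal charges on N6 and O2 are gone in the ring, and the nitro group keeps its own. C7 and C9 are both stereocentres in the product, each with the configuration as drawn.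

For this reaction's class there is a card, counted over 40 reactions that we computed ourselves; as drawn, each is a 1,3-dipolar cycloaddition of a nitrile oxide to an alkene, and each has a path that joins its two ends; all of them pair a nitrile oxide with an (E)-1,2-disubstituted alkene, come from parent structures in which the group on the nitrile oxide's carbon and the (E) group on the beta carbon of the nitroalkene are varied, and have 10 to 12 non-hydrogen atoms in all. At ωB97M-V/def2-TZVP//B3LYP-D3(BJ)/def2-SVP in the gas phase, all energies are electronic; a barrier counts from the separated molecules. On the card the middle eight tenths of the barriers run from 8.7 kcal/mol to 15.9 kcal/mol, around a median of 12.3 kcal/mol. How far such an estimate carries, the members show: left out in turn and given the median of the others, they are missed by 3.2 kcal/mol on the mean; for 22% of them the estimate lies within two kcal/mol. Made without this reaction, the estimate is 11.7 kcal/mol. The calculation gives a barrier of 13.5 kcal/mol. That lies inside the span of the card's middle eight tenths. The estimate missed by 1.8 kcal/mol, too low; that is smaller than the card's mean error of 3.2 kcal/mol. At the saddle point, for C5-C7 the card's middle eight tenths run from 2.09 Å to 2.25 Å, the card's estimate is 2.19 Å, the calculated length 2.16 Å; for O2-C9 the card's middle eight tenths run from 2.24 Å to 2.38 Å, the card's estimate is 2.31 Å, the calculated length 2.38 Å. By how far its bonds have changed, this is an early transition state.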